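What has to happen in `Clc1ccccc1[C:6]1=[CH:2][CH2:10][CH:11]=[CH:1][CH2:7]1>>Clc1ccccc1-[c:6]1[cH:2][cH:10][cH:11][cH:1][cH:7]1.[H][H]`, and how high is the barrier to it?

Start with the bonds. H10-H7 forms, H10-C10 breaks and C7-H7 breaks: one new bond and two lost ones, all of them at hydrogen. Now read the left side of the reaction. The ring runs C6, C2, C10, C11, C1, C7 and back to C6, six carbons in all. It has two double bonds as drawn, C2-C6 and C1-C11. Between them stand two methylene carbons, C10 and C7, each with two hydrogens. These two carbons stand opposite each other in the ring, three ring bonds apart whichever way round you count. H10 is on C10 and H7 is on C7. C6 bears the other ring, a benzene ring with a chlorine on the carbon next to the link. None of that ring's bonds is among those that change.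

Now the right side. C10 has lost H10 and keeps its other hydrogen; C7 has lost H7 and keeps its other hydrogen. H10 and H7 have left as one hydrogen molecule, and the cyclohexadiene ring has become a second benzene ring, so the product is a chlorobiphenyl. Look at what that means for the ring bonds. C10-C2, C10-C11, C6-C7 and C7-C1 are drawn single on the left, and each gains double-bond character. C2-C6 and C1-C11 are drawn double on the left and stand as benzene ring bonds on the right. So all six ring bonds change, along with the three bonds at hydrogen, in the same step.

How high is the climb to that saddle point?

Energies are electronic, at B3LYP-D3(BJ)/def2-SVP; the barrier is counted from the minimum at the reactant end of the path; each number in a solvent rests on single points at the gas-phase geometries and is set against the gas phase; 0.5 kcal/mol or less counts as about the same.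

In the calculation, this step has a barrier of 45.7 kcal/mol in the gas phase.

C6 is the one carbon of the reacting ring joined to the chlorine-bearing ring.

With the conductor-like model, acetonitrile lowers the barrier by 0.2 kcal/mol; toluene lowers it by 0.1 kcal/mol: both count as about the same as in the gas phase.

With SMD, acetonitrile leaves the barrier unchanged to the tenth of a kcal/mol; toluene raises it by 0.2 kcal/mol: both count as about the same as in the gas phase.

For each solvent the two continuum models, the conductor-like one and SMD, give barriers within 0.5 kcal/mol of each other.

By charge is meant the IAO charge.

The named atoms are C6, C2, C10, C11, C1 and C7 of the ring, with H10 and H7, and the bonds that change at them are H10-H7, H10-C10, C7-H7, C10-C2, C10-C11, C6-C7, C7-C1, C2-C6 and C1-C11.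

Signs aside, the named atoms bear 0.34 e less charge at the transition state than at the reactant end of the path.

Of every 100 steps computed alike whose named atoms bear over 0.10 e less charge, signs aside, at the transition state, acetonitrile in the conductor-like model lowers the barrier in 30, leaves it about the same in 35 and raises it in 35: this step is one of the 35 with about the same barrier; in SMD acetonitrile leaves this step's barrier about the same.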